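Two furans are set against the same aldehyde, `[O:2]=[CH:1]c1cccs1`: the cyano member starts from `N#C[c:5]1[cH:8][cH:9]o[cH:4]1`, the methoxy member from `CO[c:5]1[cH:8][cH:9]o[cH:4]1`. Each furan reacts across its ring termini C4 and C9, which are joined through the ring oxygen. Two bonds form: C4-C1 to the aldehyde carbon and C9-O2 to the aldehyde oxygen. In the same step C5-C8 rises to a double bond and C1-O2 drops to a single bond. The group that varies stands on C5, which is an end of neither new bond but is directly attached to C4.

The forecaster reasoned that the aldehyde carbonyl would be the electron-poor partner and that the rate would depend on how nucleophilic the furan termini were, above all C4. A methoxy group on C5 should push electron density onto C4 and should make it a better nucleophile toward C1. A cyano group on C5 should pull density out of the ring and should leave C4 electron-poor. The forecaster concluded that the methoxy member would have the lower barrier, and it guessed a figure for the gap between the two.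

What follows is electronic energy at ωB97M-V/def2-TZVP on geometries from B3LYP-D3(BJ)/def2-SVP in the gas phase wherever nothing else is named, with each barrier counted from the separated molecules. The blind forecast that the methoxy member would have the lower barrier holds: the barrier in electronic energy above the separated molecules at ωB97M-V/def2-TZVP//B3LYP-D3(BJ)/def2-SVP in the gas phase for the methoxy member, 19.8 kcal/mol, is lower than that for the cyano member, 28.2 kcal/mol. On the size of the difference, the blind forecast of 5.0 kcal/mol for the gap by which the methoxy member would lie below the other, both barriers taken in electronic energy above the separated molecules at ωB97M-V/def2-TZVP//B3LYP-D3(BJ)/def2-SVP in the gas phase, came out 3.4 kcal/mol too small. In the calculation, the barrier in electronic energy above the separated molecules at ωB97M-V/def2-TZVP//B3LYP-D3(BJ)/def2-SVP in the gas phase of the cyano member lies 8.4 kcal/mol above that of the methoxy member. For comparison, the barrier in electronic energy above the separated molecules at B3LYP-D3(BJ)/def2-SVP in the gas phase for the methoxy member, 19.1 kcal/mol, is lower than that for the cyano member, 27.0 kcal/mol.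

The computed transition state of each member is endo, and its reacting atoms form a ring of six atoms. The transition state is central in both members. The bond to ask about at the outset is C4-C1, which forms at the atom beside the varied group. The optimised structures have C4-C1 measuring 1.88 Å at the transition state of the methoxy member and C4-C1 measuring 1.91 Å at the transition state of the cyano member. By bond order is meant the Wiberg bond order in the IAO basis, at B3LYP-D3(BJ)/def2-SVP. The share of its change in bond order that C4-C1 has made at the transition state of the methoxy member, 64%, and that at the transition state of the cyano member, 60%, are about the same.

The other new bond, C9-O2, forms at the opposite terminus, with C8 standing between C9 and C5. C9-O2 at the transition state of the methoxy member, 2.00 Å, is longer than that bond at the transition state of the cyano member, 1.91 Å, and the share of its change in bond order that C9-O2 has made at the transition state of the cyano member, 47%, is larger than that at the transition state of the methoxy member, 41%. Taking the two new bonds of one structure, at the transition state of the methoxy member, C9-O2 is less advanced than C4-C1.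

At the end of the step, the reaction energy in electronic energy between the separate, relaxed molecules of the two sides at ωB97M-V/def2-TZVP//B3LYP-D3(BJ)/def2-SVP in the gas phase for the cyano member, 5.6 kcal/mol, is higher than that for the methoxy member, -1.8 kcal/mol.

Does the C9-O2 distance at the transition state go along with the barrier in this pair?

In this pair the lower barrier in electronic energy above the separated molecules at ωB97M-V/def2-TZVP//B3LYP-D3(BJ)/def2-SVP in the gas phase goes with the longer C9-O2 distance at the transition state.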